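`Clc1ccc([CH:7]=[N+:5]=[N-:1])cc1.C1[CH:9]=[CH:8]1`

Two bonds have to be made in this cycloaddition, C7-C9 and N1-C8, and none has to be broken outright. The partners are the diazo compound `Clc1ccc([CH:7]=[N+:5]=[N-:1])cc1` and cyclopropene, `C1[CH:9]=[CH:8]1`. In the diazo compound the carbon C7 carries the chlorophenyl ring and one hydrogen, and it is joined to the central nitrogen N5, which in turn holds the terminal nitrogen N1. As drawn, N5 bears the positive formal charge and N1 the negative one. In cyclopropene, C8 and C9 are the two doubly bonded carbons of a three-membered ring whose third member is a methylene group.

The product, `Clc1ccc([C@H:7]2[N:5]=[N:1][C@@H:8]3C[C@H:9]23)cc1`, is bicyclic. A new five-membered ring contains C7, N5, N1, C8 and C9, and it shares the C9-C8 edge with the cyclopropane ring that remains from the alkene partner. Reading the drawn structures against each other, C7-N5 drops to a single bond and C9-C8 drops to a single bond. The formal charges on the two nitrogens are gone in the product. At the saddle point the reacting atoms form a ring of five atoms.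

The structures leave several matters open. Does the ring close in a single event or through an intermediate? Where on the path does the energy maximum lie? How high is it? How long are the two new bonds at the points that can be inspected?

Two conventions come before any number. For the energies, the level is B3LYP-D3(BJ)/def2-SVP in the gas phase and the energies are given in electronic energy, unless something else is named; a barrier is counted from the complex of the two partners. For the bonding descriptors, bond orders are Wiberg bond orders in the IAO basis and charges are IAO charges.

On the shape of the profile, the path runs in one stage. The place to look next is the upper part of the climb, where the two contacts between the partners can be read side by side: at 26% of the stretch of the path in which the bonds change the electronic energy at B3LYP-D3(BJ)/def2-SVP in the gas phase is 10.9 kcal/mol above the complex of the two partners, with C7-C9 at 2.34 Å (bond order 0.23), N1-C8 at 2.39 Å (0.20). As for the location of the maximum, the transition state comes at 29% of the stretch of the path in which the bonds change, and judged by how far the bond changes have come, the transition state is early.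

The height of that maximum is the quantity of practical interest in a discussion of this kind. The path's own level yields a barrier of 11.1 kcal/mol in electronic energy above the complex of the two partners at B3LYP-D3(BJ)/def2-SVP in the gas phase. A single-point evaluation on the same geometry returns a barrier of 13.3 kcal/mol in electronic energy above the complex of the two partners at ωB97M-V/def2-TZVP//B3LYP-D3(BJ)/def2-SVP in the gas phase.

How each new bond develops beyond the saddle point is documented separately for the two. For the carbon-carbon contact, C7-C9 is half changed at 44% of the stretch of the path in which the bonds change. For the nitrogen-carbon contact, N1-C8 is half changed at 50% of that stretch. What these two positions imply for a sequence is left open here.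

What remains is the product end, where the five-membered ring is closed and both contacts can be inspected as bonds of the bicycle: at 100% of the stretch of the path in which the bonds change the electronic energy at B3LYP-D3(BJ)/def2-SVP in the gas phase is 44.7 kcal/mol below the complex of the two partners, with C7-C9 at 1.57 Å (bond order 0.96), N1-C8 at 1.59 Å (0.94).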